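In `CC(C)(C)[C:1]#[N+:7][N-:2]C.C[CH:8]=[CH2:5]>>CC(C)(C)[C:1]1=[N:7][N:2](C)[CH2:5][C@H:8]1C`, a tert-butyl group sits on C1 and a methyl group sits on N2. The atoms C1, N7 and N2 form an open chain: C1 is triply bonded to N7, N7 is singly bonded to N2, and the formal charges stand as positive on N7 and negative on N2. C1 bears no hydrogen, and N7 has only its two chain neighbours. In the alkene, C8 bears a methyl group and one hydrogen, while C5 is a methylene end with two hydrogens. The step drawn here, read from left to right, is a 1,3-dipolar cycloaddition of a nitrile imine to an alkene.

As drawn, two bonds form: C1-C8 and N2-C5. C1 is joined to the carbon that holds the methyl group, and N2 is joined to the methylene end, so a ring of five atoms closes through C1, N7, N2, C5 and C8. In that ring, C8-C5 drops to a single bond and C1-N7 stands as a double bond. N2 now has three neighbours: N7, C5 and its methyl group. C8 carries its hydrogen and methyl group beside C1 and C5. The tert-butyl group stays on C1, and the drawn product carries no formal charges.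

As a convention, unless something else is named, an energy here is an electronic energy at B3LYP-D3(BJ)/def2-SVP in the gas phase and a barrier is counted from the complex of the two partners. In what comes next, the bond orders are of Wiberg's kind, in the IAO basis and the charges are IAO charges. Attention goes to C1-C8 and N2-C5: at 2% of the stretch of the path in which the bonds change, the electronic energy at B3LYP-D3(BJ)/def2-SVP in the gas phase is 5.5 kcal/mol above the complex of the two partners, with C1-C8 at 2.76 Å (bond order 0.05), N2-C5 at 2.74 Å (0.06).

Where does the transition state lie? The transition state is reached at 38% of the stretch of the path in which the bonds change. The climb to it comes out in the calculation as a 10.0 kcal/mol barrier at B3LYP-D3(BJ)/def2-SVP in the gas phase, in electronic energy, above the complex of the two partners. Beside it stands an 11.9 kcal/mol barrier at ωB97M-V/def2-TZVP//B3LYP-D3(BJ)/def2-SVP in the gas phase, in electronic energy, above the complex of the two partners.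

How far have C1-C8 and N2-C5 come at that point? At the transition state the two forming bonds stand, on average, at 25% of their change in bond order; under 40% counts as early and over 60% as late, so it is early; the per cent of the stretch measures something else, the place on the way.

And do C1-C8 and N2-C5 change together or one after the other? Along the path C1-C8 and N2-C5 change together. The path runs in one stage.

Look again at C1-C8 and N2-C5: at 99% of the stretch of the path in which the bonds change, the electronic energy at B3LYP-D3(BJ)/def2-SVP in the gas phase is 42.3 kcal/mol below the complex of the two partners, with C1-C8 at 1.68 Å (bond order 0.93), N2-C5 at 1.60 Å (0.93). The path goes on beyond the point at 99% of that stretch: the energy there is still 15.3 kcal/mol above the minimum at the product end of the path. The step has a reaction energy of -57.6 kcal/mol at B3LYP-D3(BJ)/def2-SVP in the gas phase, in electronic energy, between the minima at the two ends of the path.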